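For the step `[O-]C(c1cc([n+]([O-:9])c(c1)C)Cl)=O.c1c(F)ccc([CH2:6][Br:7])c1>>c1(ccc([CH2:6][O:9][n+]2c(Cl)cc(cc2C)C(=O)[O-])cc1)F.[Br-:7]`, what is the barrier, and how long are the two changing bonds at the transition state?

On seeing these structures, the forecaster pictured O9 coming in at C6 from the back with bromide leaving. The forecaster reasoned that charge would separate in this step, with a positive ring on one side and a departing bromide on the other. It argued that this separation would be poorly rewarded here. The forecaster expected bromide to stand well out from C6 at the saddle point for that reason. The forecaster thought that the benzylic position should ease the step and that the remote carboxylate should raise the donor ability of O9. The forecaster argued that the chlorine beside the ring nitrogen would weaken the nucleophile. The forecaster concluded that these effects would balance in one barrier height. It reasoned that O9-C6 should be long but advanced at the transition state because C6 would tolerate a loose geometry and oxygen would be compact.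

Let us leave that reasoning and read the drawing. On the left of the arrow, O9 is bonded to the positively charged ring nitrogen and bears a negative formal charge. The chlorine and the methyl group are bonded to the two ring carbons next to that nitrogen, and the carboxylate group lies across the ring from it. C6 is a methylene carbon bonded to Br7 and to the fluorinated ring. On the right, O9 is bonded to C6, and bromide stands alone. Two bonds change: O9-C6 forms and C6-Br7 breaks.

What happens here is a halide displacement at carbon by an anion.

Both energies and geometries come from OrbMol v2, which is a neural network potential. For the energies, barriers start from the complex of the two partners, as gas-phase electronic energy, where nothing else is named.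

Your first question concerns height: the two partners face a 22.2 kcal/mol barrier. The blind guess of 21.0 kcal/mol for the barrier was 1.2 kcal/mol too low. The barrier comes from one initial conformer.

Now to the bonds. For these, charges and Wiberg bond orders are from GFN2-xTB. The two changing bonds show a bond order of 0.43 for O9-C6 at the saddle point and a bond order of 0.36 for C6-Br7.

Your second question needs the lengths. On the bromine side, the optimised structures show C6-Br7 measuring 1.98 Å at the path's reactant end and C6-Br7 at 2.65 Å in the transition state. The forecast of 2.48 Å for C6-Br7 was 0.17 Å too short. The oxygen side has O9-C6 measuring 1.48 Å at the product end and O9-C6 at 1.89 Å at the transition state. The guess of 1.98 Å for O9-C6 was 0.09 Å too long. The potential was built to copy ωB97M-V/def2-TZVPD.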